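For the step `C=CC(C)(C)c1cc(/C=C/C(=O)c2cc[c:6]([O-:5])cc2)c(OC)cc1OC.C[CH2:7][Br:3]>>C=CC(C)(C)c1cc(/C=C/C(=O)c2cc[c:6]([O:5][CH2:7]C)cc2)c(OC)cc1OC.[Br-:3]`, how high is the barrier, and what lengths do O5-C7 and C7-Br3 have at the transition state?

The forecaster pictured a one-step backside displacement with O5 attacking C7 and bromide leaving. It judged this oxygen a weak nucleophile for an anion. The forecaster reasoned that the charge on O5 would spread into the ring and on to the para ketone. The methyl group on C7 should add a penalty to the barrier. The remote dimethoxyaryl ring and the dimethylallyl group should have almost no effect at the reaction centre. The forecaster argued that ion-dipole attraction would hold down the electronic energy of the transition state. Joining two species at the standard state should add a cost in free energy. The forecaster reasoned that these two terms would give the barrier. It also reasoned that a poor donor and a moderately exothermic step would give a fairly balanced transition state. It expected the carbon-bromine bond to be substantially loosened. The forming carbon-oxygen bond should be long compared with that of the product ether.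

As drawn, from left to right, this step is a displacement of halide from an alkyl halide by an aryloxide.

In the reactants O5 is the negatively charged oxygen on ring carbon C6, and C7 is the methylene carbon of the bromoethane, bonded to Br3 and to a methyl group. In the products O5 is bonded to C7, and Br3 is a bromide ion. As drawn, O5-C7 forms and C7-Br3 breaks. The two methoxy groups, the enone and the dimethylallyl group are drawn alike on both sides.

The energies come next. They use the setting, unless another is named: free energy (low modes after Grimme, 1 M), OrbMol v2, the gas phase, with a barrier measured from the separated molecules. Structures and energies are those of the neural network potential OrbMol v2, which imitates ωB97M-V/def2-TZVPD; only one starting conformer was followed. For the step as drawn the calculation finds a reaction energy of -6.1 kcal/mol between the separate, relaxed molecules of the two sides. The step carries a barrier of 15.9 kcal/mol. The blind forecast of 14.0 kcal/mol for the barrier turned out 1.9 kcal/mol too low, which counts as a hit.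

Now the bonds themselves. By bond order is meant the Wiberg bond order from GFN2-xTB, by charge the GFN2-xTB charge, on the potential's geometries. The optimised saddle point has a bond order of 1.38 for C6-O5 at the transition state, with a bond order of 0.31 for O5-C7 and a bond order of 0.53 for C7-Br3.

The lengths complete the answer. For the forming bond the computed structures have O5-C7 at 1.44 Å at the product end of the path and O5-C7 at 2.06 Å at the transition state. The forecast of 2.00 Å for O5-C7 turned out 0.06 Å too short, which counts as a hit. The breaking bond shows C7-Br3 at 1.98 Å at the reactant end of the path and C7-Br3 at 2.44 Å at the transition state. The forecast of 2.38 Å for C7-Br3 turned out 0.06 Å too short, which counts as a hit.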